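`O=[C:3]([N:5]=[N+:4]=[N-:7])[CH2:8]COc1ccccc1>>[N:7]#[N:4].O=[C:3]=[N:5][CH2:8]COc1ccccc1`

`O=[C:3]([N:5]=[N+:4]=[N-:7])[CH2:8]CC(F)(F)F>>[N:7]#[N:4].O=[C:3]=[N:5][CH2:8]CC(F)(F)F`

The two reactions drawn here belong to one class: read from left to right, each is a Curtius rearrangement.

Note to self: one thing differs between the two structures, a phenoxy group in the phenoxy member where the trifluoromethyl member has a trifluoromethyl group. The rest of the drawing is shared. Each molecule is an acyl azide on a short chain: the carbonyl carbon C3 holds its oxygen, the azide unit through N5 (then N4, then the end atom N7), and the methylene carbon C8. Beyond C8 comes one unlabelled methylene, and the changed group hangs on that carbon, through oxygen in the phenoxy member and through carbon in the trifluoromethyl member. So the group stands on no reacting atom but on a neighbour of one: an unlabelled carbon lies between it and C8. The bond changes are identical in both reactions. C8-C3 breaks, N5-N4 breaks and C8-N5 forms, which shifts C8 from C3 to N5. C3-N5 rises to a double bond, and N4-N7 becomes the triple bond of dinitrogen. Each reaction gives two products: dinitrogen and an isocyanate, whose chain is now attached through N5 and still carries the changed group.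

A barrier means, for both members, the height above the reactant at its lowest located minimum; every barrier below is an electronic energy in the gas phase; no lower barrier is named where the two lie within 1.0 kcal/mol; each structure is the one optimised at B3LYP-D3(BJ)/def2-SVP, whatever the level of its energy.

The barriers at B3LYP-D3(BJ)/def2-SVP are 35.6 kcal/mol for the phenoxy member and 37.0 kcal/mol for the trifluoromethyl member; the gap is 1.4 kcal/mol, and the lower barrier is the phenoxy member's.

At ωB97M-V/def2-TZVP the barrier is 27.1 kcal/mol for the phenoxy member and 28.2 kcal/mol for the trifluoromethyl member; the gap is 1.1 kcal/mol, and the lower barrier is the phenoxy member's.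

Set against B3LYP-D3(BJ)/def2-SVP, ωB97M-V/def2-TZVP moves the phenoxy member's barrier by -8.5 kcal/mol and the trifluoromethyl member's by -8.8 kcal/mol; with its sign, as the trifluoromethyl member's barrier less the phenoxy member's, the gap reads +1.4 kcal/mol and then +1.1 kcal/mol: a move of 0.3 kcal/mol.

With 238 pairs of 183 reactions of this class counted, the sizes of the moves have these medians: 8.3 kcal/mol for a barrier, 0.2 kcal/mol for a gap; for eight of ten gaps the move is 0.9 kcal/mol or less; of the 100 pairs whose gap is called at B3LYP-D3(BJ)/def2-SVP, the order at ωB97M-V/def2-TZVP is the same in 73, the reverse in none and too close to call in 27; the class's count takes in this pair too.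

If a further pair of this class is in question, take the gap at B3LYP-D3(BJ)/def2-SVP as the estimate of the gap at ωB97M-V/def2-TZVP, usually to within 0.9 kcal/mol; against a gap's 0.2 kcal/mol, a barrier's own median move is 8.3 kcal/mol: twice as much or more; none of these numbers says how accurate either level is.

For this pair the gap's move is 0.3 kcal/mol: within the 0.9 kcal/mol that covers eight cases of ten; the order of the two holds, with the phenoxy member the lower at B3LYP-D3(BJ)/def2-SVP as at ωB97M-V/def2-TZVP.

How often such an estimate holds was counted on some computed cases of the class; for further cases it may hold less often.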